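A: The problem as set. Take the step `C[CH2:9][C@H:8](O)[C@H:1](C)[O:2]O>>C[CH2:9][C@H:1](C)[C@H:8](O)[O:2]O`. How high is the barrier, and where along the path does the transition state lie? The convention: barriers are counted from the minimum at the reactant end of the path; unless something else is named they are given in electronic energy, in the gas phase, at B3LYP-D3(BJ)/def2-SVP.

B: Read the structures. What has to happen?

A: C1 and C8 are neighbours and stay bonded. The hydroperoxy oxygen O2 sits on C1, the ethyl carbon C9 on C8. C1-O2 breaks and C8-C9 breaks; C8-O2 forms and C1-C9 forms. The two groups trade places, and the reacting atoms make a ring of four atoms at the transition state.

B: What did a forecaster working from the structures alone make of it?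

A: The forecaster pictured both migrating atoms bridging the two carbons at once. It reasoned that nothing in the molecule stabilises a radical or an ionic route, so the exchange should be costly, but that premise is mistaken: the hydroxyl on C8 would stabilise a radical or a cation at that carbon. The forecaster thought the hydroperoxy group a fair leaving group, which should ease the stretch of its bond to carbon somewhat. It expected C9 to sit about midway between the two carbons, so that its new bond should still be long. The oxygen was thought to be smaller and should therefore sit closer in.

B: And the climb itself?

A: The calculation finds a 97.1 kcal/mol barrier in electronic energy above the minimum at the reactant end of the path at B3LYP-D3(BJ)/def2-SVP in the gas phase. On the height, the blind forecast of 55.0 kcal/mol for the barrier in electronic energy above the minimum at the reactant end of the path at B3LYP-D3(BJ)/def2-SVP in the gas phase was 42.1 kcal/mol too low.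

B: Now the geometry of the four-membered ring.

A: The optimised saddle point has 2.18 Å for C1-C9 and 2.24 Å for C8-O2 and 2.25 Å for C8-C9 and 2.10 Å for C1-O2 at the transition state. The forecast of 2.10 Å for C1-C9 was 0.08 Å too short, which counts as a hit. For the oxygen's old bond, the forecast of 1.95 Å for C1-O2 was 0.15 Å too short, which counts as a hit.

B: How far has each bond gone?

A: A definition before that: by bond order is meant the Wiberg bond order in the IAO basis, by charge the IAO charge. Of the breaking pair, C1-O2 has made 76% of its change in bond order at the transition state and C8-C9 has made 72% of its change in bond order. Of the forming pair, C1-C9 has made 35% of its change in bond order and C8-O2 has made 15% of its change in bond order.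

B: And over all four?

A: Here the four forming and breaking bonds have made 50% of their change in bond order on average, and the transition state is central.

Answer: a barrier of 97.1 kcal/mol in electronic energy above the minimum at the reactant end of the path at B3LYP-D3(BJ)/def2-SVP in the gas phase; a central transition state.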